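Note to self on this one: start with what sits on the reacting atoms in `CC(C)(C)[C:6]([O:5][CH2:2][CH:8]=[CH2:9])=[CH2:3]>>CC(C)(C)[C:6](=[O:5])[CH2:3][CH2:9][CH:8]=[CH2:2]`. C6 carries the tert-butyl group, and it is also bonded to O5 and, through a double bond, to the methylene end C3. That tert-butyl group is the one substituent on the reacting carbons. The others bear hydrogens alone: C2 is a methylene group next to the oxygen, C8 has one hydrogen, and C9 is a second methylene end, joined to C8 by the other double bond.

Walk along the chain: C3, C6, O5, C2, C8, C9. That is six atoms in a row, an ether with one double bond on each side of the oxygen, and the two ends of the row, C3 and C9, are the methylene ends.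

Now the other side of the arrow. C6 has become a ketone carbon, with the tert-butyl group on one side, C3 on the other and O5 double-bonded to it. C3 has a new carbon neighbour, C9, and the chain finishes in a double bond between C8 and C2.

So C3-C9 forms and O5-C2 breaks in the same step. One bond forms, one breaks. Both double bonds of the reactant are gone in the product, and two new ones stand one atom along the row: carbon-oxygen at C6, and carbon-carbon at the C2 end.

At the saddle point the reacting atoms form a ring of six atoms, a boat, running C3, C6, O5, C2, C8, C9 and back to C3. How high does this saddle point stand?

Each number in a solvent rests on single points at the gas-phase geometries, in electronic energy at B3LYP-D3(BJ)/def2-SVP, and is set against the gas phase; the barrier is counted from the minimum at the reactant end of the path; up to 0.5 kcal/mol counts as about the same.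

For this rearrangement the calculation finds a barrier of 30.1 kcal/mol in the gas phase.

The tert-butyl group rides along on C6 from reactant to product.

The conductor-like model lowers the barrier by 1.2 kcal/mol in acetonitrile and lowers it by 0.6 kcal/mol in toluene.

SMD lowers the barrier by 1.0 kcal/mol in acetonitrile and lowers it by 0.7 kcal/mol in toluene.

C6 stays bonded to O5, C3 and the central carbon of the tert-butyl group at both ends of the step.

For each solvent the two continuum models, the conductor-like one and SMD, give barriers within 0.5 kcal/mol of each other.

By charge is meant the IAO charge.

The labelled atoms as drawn are C2, C3, C6, O5, C8 and C9, the row of the ether: at them C3-C9 forms, O5-C2 breaks, C6-O5 and C2-C8 each rise to a double bond, and C3-C6 and C8-C9 each drop to a single bond.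

Signs aside, the labelled atoms bear 0.14 e more charge at the transition state than at the reactant end of the path.

In every 100 steps computed alike whose labelled atoms bear over 0.10 e more charge, signs aside, at the transition state, acetonitrile in the conductor-like model lowers the barrier in 64, raises it in 16 and leaves it about the same in 20: this step belongs to the 64 with the lower barrier; in SMD acetonitrile lowers this step's barrier.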